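The exam question: trace the step `Clc1ccccc1/[CH:6]=[CH:9]/[CH2:1][SiH3:4]>>Clc1ccccc1[C@@H:6]([SiH3:4])[CH:9]=[CH2:1]` from the reactant end of its path to the product end, and state where the transition state lies and how high the barrier stands.

In the reactant the carbon chain runs C1, C9, C6. C1 is a methylene carbon that carries the silyl group through Si4, and Si4 bears three hydrogens. C9 holds one hydrogen and is bonded to both C1 and C6. C6 holds one hydrogen and the benzene ring, and the ring position next to the one joined to C6 carries the chlorine. C9 and C6 share the double bond, drawn trans.

In the product Si4 stands on C6. That carbon now bears four different groups, namely hydrogen, the silyl group, the chlorinated ring and the vinyl unit made of C9 and C1, and it is drawn with one defined configuration. C1 is a terminal methylene end, double-bonded to C9. The chlorinated ring is drawn alike on both sides. The step drawn here, read from left to right, is a 1,3-silyl shift of an allylsilane. Si4-C6 forms and Si4-C1 breaks. C1-C9 rises to a double bond, and C9-C6 drops to a single bond.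

What follows is electronic energy at B3LYP-D3(BJ)/def2-SVP in the gas phase wherever nothing else is named, with each barrier counted from the minimum at the reactant end of the path. Bond orders are Wiberg bond orders in the IAO basis.

The bonds to look at are the two at Si4, Si4-C1 and Si4-C6. In the calculation, 25% into the stretch of the path in which the bonds change, the electronic energy at B3LYP-D3(BJ)/def2-SVP in the gas phase stands at 35.3 kcal/mol above the minimum at the reactant end of the path; Si4-C6 is 2.57 Å long (bond order 0.07), Si4-C1 is 2.11 Å long (0.63).

Where does the transition state lie? The transition state lies at 52% of the stretch of the path in which the bonds change.

How far have the bond changes come there? Judged by how far the bond changes have come at the transition state, 51% on average (under 40% early, over 60% late), the transition state is central; the per cent of the stretch says where it lies on the way, which is another measure.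

How high is the barrier? The calculation gives a barrier of 47.3 kcal/mol in electronic energy above the minimum at the reactant end of the path at B3LYP-D3(BJ)/def2-SVP in the gas phase. Beside it stands a barrier of 46.6 kcal/mol in electronic energy above the minimum at the reactant end of the path at ωB97M-V/def2-TZVP//B3LYP-D3(BJ)/def2-SVP in the gas phase. The path runs in one stage.

The atom to look at once more is Si4, with C6 and C1 as its two carbon partners. On the computed path, 76% into the stretch of the path in which the bonds change, the electronic energy at B3LYP-D3(BJ)/def2-SVP in the gas phase stands at 37.8 kcal/mol above the minimum at the reactant end of the path; Si4-C6 is 2.11 Å long (bond order 0.59), Si4-C1 is 2.62 Å long (0.07).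

At 76% of that stretch the path is not yet at its end: the energy there lies 32.7 kcal/mol above the minimum at the product end of the path. The step comes with a reaction energy of 5.1 kcal/mol in electronic energy between the minima at the two ends of the path at B3LYP-D3(BJ)/def2-SVP in the gas phase.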